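The first thought on seeing the structures is a question: which atoms have to meet in `COC(=O)[N:2]=[N+:9]=[N-:3].COC(=O)O[CH:7]=[C:1](C)C>>COC(=O)O[C@@H:7]1[N:2](C(=O)OC)[N:9]=[N:3][C:1]1(C)C`? Two bonds form, N2-C7 and N3-C1, so a ring of five atoms closes. The step drawn here, read from left to right, is a 1,3-dipolar cycloaddition of an azide to an alkene. Partner A is `COC(=O)[N:2]=[N+:9]=[N-:3]`, which bears N2, N3 and N9, and partner B is `COC(=O)O[CH:7]=[C:1](C)C`, which bears C1 and C7.

What should decide how the two contacts develop? The forecaster reasoned that the ester group on N2 would draw density out of the azide. It reasoned that the largest lobe of the empty azide orbital would sit on N3. The oxygen on C7 should push density onto C1, and that push should make C1 the nucleophilic end of the alkene. The forecaster concluded that N3-C1 should carry the main interaction and should be the short contact at the saddle point. N2-C7 was expected to be distinctly longer, because N2 would be the less electrophilic nitrogen and C7 would be partly cationic.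

How high should the crossing be? The forecaster argued that pairing an electron-poor azide with an electron-rich alkene should bring the barrier down. It reasoned that the two methyl groups on C1 and the bending of the azide would still exact a price. And where on the path should the saddle point lie? The forecaster judged that the transition state would be central, since one contact should be partly formed while the other would remain weakly developed.

Each of these claims needs a number, and the first thing to establish is what kind of path there is. The path has a single stage. The mode that crosses the saddle point has a single imaginary frequency of 349i cm-1.

How close, then, is N3 to C1? The yardstick is N3-C1 at 1.49 Å at the product end of the path. The optimised saddle point has N3-C1 at 2.11 Å at the transition state. The forecast of 2.05 Å for N3-C1 turned out 0.06 Å too short, which counts as a hit.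

The second contact needs the same test. Its yardstick is N2-C7 at 1.44 Å at the product end of the path. The same saddle point has N2-C7 at 2.22 Å at the transition state. The forecast of 2.50 Å for N2-C7 turned out 0.28 Å too long.

Distances alone leave open how much bonding exists at these separations, so bond orders have to be consulted. The charges are IAO charges and the bond orders are of Wiberg's kind, in the IAO basis, at B3LYP-D3(BJ)/def2-SVP. The two new contacts show a bond order of 0.27 for N2-C7 at the transition state and a bond order of 0.36 for N3-C1. Inside the old frameworks the calculation has a bond order of 1.33 for N2-N9, a bond order of 2.14 for N9-N3 and a bond order of 1.45 for C7-C1. Measured against the two ends of the path, N2-C7 has made 28% of its change in bond order, and N3-C1 has made 38% of its change in bond order. On average the two forming bonds stand at 33% of their change in bond order. The calculation also assigns a synchronicity of 0.85 at the transition state. The blind forecast that the transition state would be central does not hold: this is an early transition state.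

Does charge move between the partners on the way up? Partner B has given up 0.17 e of charge at the transition state, and partner A has taken up 0.17 e of charge at the transition state. Which pair of frontier orbitals lies closest? The gap from the HOMO of partner B to the LUMO of partner A at B3LYP-D3(BJ)/def2-SVP, 4.9 eV, is smaller than the gap from the HOMO of partner A to the LUMO of partner B at B3LYP-D3(BJ)/def2-SVP, 8.3 eV.

That leaves the question of cost, and an energy means nothing until its terms are fixed. Unless something else is named, barriers are counted from the complex of the two partners and given in electronic energy, in the gas phase, at ωB97X-D/def2-TZVP//B3LYP-D3(BJ)/def2-SVP. The step as a whole carries a reaction energy of -24.0 kcal/mol between the minima at the two ends of the path, in electronic energy at ωB97X-D/def2-TZVP//B3LYP-D3(BJ)/def2-SVP in the gas phase. How much does the barrier depend on the method chosen? In the calculation, keeping the structures of the saddle point and of the minima on both sides as B3LYP-D3(BJ)/def2-SVP gave them, the barrier in electronic energy above the complex of the two partners in the gas phase is 24.2 kcal/mol at B3LYP-D3(BJ)/def2-SVP, 25.7 kcal/mol at B3LYP-D3(BJ)/def2-TZVP, 28.4 kcal/mol at M06-2X/6-31G(d), 31.8 kcal/mol at M06-2X/def2-TZVP and 30.1 kcal/mol at ωB97X-D/def2-TZVP. The blind forecast of 16.0 kcal/mol for the barrier in electronic energy above the complex of the two partners at ωB97X-D/def2-TZVP//B3LYP-D3(BJ)/def2-SVP in the gas phase turned out 14.1 kcal/mol too low.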